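Compound P, `Nc1ncnc2n(cnc12)[CH2:9][c:3]1[n:2](-[c:7]2[cH:1]ccc[c:8]2[CH3:10])[c:6](c2n(ccc2C)n1)=[O:4]`, contains a five-membered ring fused to a six-membered ring, the pair sharing a bond between a nitrogen and a carbon, and a benzene ring attached to the six-membered ring by the single bond N2-C7. A further fused pair of rings, one six-membered and one five-membered, hangs through a nitrogen from the carbon on C3. Compound Q, `c1c(F)ccc([C@@H]2[C@@H](C(=O)N[CH2:16][c:15]3[c:19]([cH:13]ccc3)-[n:11]3[c:18](nc[cH:12]3)[CH3:14])C2(C)C)c1`, contains a five-membered ring with two nitrogens, attached to a benzene ring by the single bond N11-C19. The carbon on C15 leads through an amide group to a three-membered ring, which carries a fluorine-bearing benzene ring.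

Each shows a biaryl-type turn through the plane. At the moving part the two drawings share one pattern, a ring nitrogen bonded to a benzene carbon. They part at the ring that holds that nitrogen, six-membered in compound P and five-membered in compound Q. The origin of both energies and geometries is the neural network potential OrbMol v2.

Take compound P first. Of the four atoms beside the axis of compound P, C6 bears a carbonyl oxygen, C3 bears a methylene carbon, C1 bears a hydrogen and C8 bears a methyl group. Going through the plane brings C3 of compound P past C1 and C6 past C8. Now follow the turn from start to end. The twist of one ring against the other of compound P goes from about 70° in the starting form to 3° at the top of the barrier and to about 85° in the final form. At the top of the barrier the torsion C3-N2-C7-C8 of compound P comes to -179°. At the top of the barrier, where C3 of compound P meets C1, H9···H1 is down to 1.89 Å. On the edge where C6 of compound P faces C8, the closest contact at the top of the barrier is O4···H10 at 2.22 Å. N2-C7 of compound P reads 1.43 Å at the top of the barrier, against 1.44 Å in the starting form and 1.44 Å in the final form. In the starting form the angle N2-C7-C1 of compound P is 118°, at the top of the barrier 117°, in the final form 119°.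

Compound Q is read in the same order. Next to the axis of compound Q, C12 bears a hydrogen, C18 bears a methyl group, C13 bears a hydrogen and C15 bears a methylene carbon. Going through the plane brings C18 of compound Q past C13 and C12 past C15. The twist of one ring against the other of compound Q is about 75° in the starting form, 3° at the top of the barrier and about 80° in the final form. The dihedral angle C18-N11-C19-C15 of compound Q measures 178° at the top of the barrier. On the edge where C18 of compound Q faces C13, the closest contact at the top of the barrier is H14···H13 at 1.96 Å. On the edge where C12 of compound Q faces C15, the closest contact at the top of the barrier is H12···H16 at 1.79 Å. N11-C19 of compound Q is 1.43 Å in the starting form, 1.44 Å at the top of the barrier and 1.43 Å in the final form. The angle N11-C19-C13 of compound Q goes from 119° in the starting form to 118° at the top of the barrier and to 119° in the final form.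

With both turns described, the energies can go on one scale. Barriers count from the starting form, in gas-phase electronic energy. The computation gives a barrier of 29.3 kcal/mol for compound P and a barrier of 16.9 kcal/mol for compound Q. A single starting conformer stands behind each barrier. The same profiles also give a barrier of 27.5 kcal/mol for the way back of compound P and a barrier of 15.9 kcal/mol for the way back of compound Q. The end of compound P lies 1.8 kcal/mol above the start. The step of compound Q ends 1.0 kcal/mol above its start. A single way over the top was found per molecule, and more may exist. One method stands behind every figure in this answer. The potential imitates ωB97M-V/def2-TZVPD. The two barriers can now be set side by side. From compound Q to compound P the barrier goes up by 12.4 kcal/mol. In reading that figure, keep both whole drawings in view. The molecules differ in more than the groups beside the axis.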